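`COC(=O)c1ccc([S@@:4](=[O:5])[S:8][CH3:9])cc1`

The bonds to be made and broken are H9-O5, H9-C9 and S8-S4, read from the reaction as drawn, `COC(=O)c1ccc([S@@:4](=[O:5])[S:8][CH3:9])cc1>>COC(=O)c1ccc([S:4][OH:5])cc1.[S:8]=[CH2:9]`. As drawn, from left to right, this step is a syn elimination of a thiosulfinate over five centres, giving a thiocarbonyl compound and a sulfenic acid. The reactant is an aromatic methyl ester: a benzene ring carries the ester group at one carbon and, at the carbon opposite, the sulfur atom S4. S4 is drawn as a stereocentre with three atoms bonded to it: that ring carbon, O5 through a double bond, and S8 through a single bond. S8 carries a methyl group whose carbon is C9, and H9 is one of the three hydrogens on C9. The five centres of the step are O5, S4, S8, C9 and H9, linked in the reactant as a chain from O5 through S4, S8 and C9 to H9. No formal charge is drawn on any species. The H9-C9 bond breaks, the S8-S4 bond breaks, and the new H9-O5 bond forms. C9-S8 rises to a double bond. In the sulfenic acid, S4 bears the ring carbon and O5 through single bonds, and O5 now bears the former H9. In the thiocarbonyl compound, S8 bears C9 alone, and C9 is a methylene end. The two barriers are taken from the reactant at its lowest located minimum; one level serves throughout, B3LYP-D3(BJ)/def2-SVP, for geometries and harmonic frequencies too; free energies are for an ideal gas at 1 atm, 298.15 K; in this class one molecule passes through the saddle point. To the electronic barrier are added the changes in zero-point energy and thermal enthalpy and the entropy term, which is minus the temperature times the change in entropy. This step's correction, -3.1 kcal/mol, is the barrier in free energy, 14.8 kcal/mol, less the electronic barrier, 17.9 kcal/mol. The median of the corrections over 96 counted steps of this class is -3.2 kcal/mol; between -4.1 kcal/mol and -2.8 kcal/mol lie four of five; the step told here lies inside that range. Once 3.2 kcal/mol was taken off, the electronic barrier came within the margin, 0.9 kcal/mol, of the barrier in free energy in at least four of five counted steps; estimate a further step likewise. Applied here the rule yields 14.7 kcal/mol, the calculation 14.8 kcal/mol; that leaves 0.1 kcal/mol, which is inside the margin. A basis as small as def2-SVP describes oxidised sulfur poorly. B3LYP-D3(BJ)/def2-SVP puts this step's electronic barrier too low: on the same geometries ωB97M-V/def2-TZVP gives 29.6 kcal/mol.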